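`C[C:4](/[CH:8]=[N:6]/c1ccc(-c2ncco2)cc1)=[N+:5]=[N-:2]`

Read as drawn, the reacting atoms sit in an open chain. C4 carries a methyl group and the diazo unit, in which N5 is the inner nitrogen, with the formal positive charge, and N2 the terminal one, with the formal negative charge. C4 is joined to C8, which carries one hydrogen and is double-bonded to N6. N6 bears a benzene ring, and on that ring, para to N6, stands an oxazole ring attached through the carbon between its oxygen and its nitrogen. The whole change as drawn is `C[C:4](/[CH:8]=[N:6]/c1ccc(-c2ncco2)cc1)=[N+:5]=[N-:2]>>C[c:4]1[cH:8][n:6](-c2ccc(-c3ncco3)cc2)[n:2][n:5]1`. As drawn, from left to right, this step is a ring closure of an alpha-diazoimine to a 1,2,3-triazole. The one bond drawn as new is N6-N2, which closes the ring. The triazole ring as drawn has five members. In it the methyl group remains on C4, the hydrogen on C8 and the benzene ring on N6. The ring also contains C8-C4, N6-C8 and N5-N2, each joining atoms that are bonded in the reactant as drawn. Two matters stay open: where on the path the transition state lies, and how high it stands above the reactant.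

The level is B3LYP-D3(BJ)/def2-SVP in the gas phase and the energies are given in electronic energy, unless something else is named; a barrier is counted from the minimum at the reactant end of the path. The bond orders are of Wiberg's kind, in the IAO basis and the charges are IAO charges. Along the path the bonds change in one stage. Where does the transition state lie? The transition state comes at 29% of the stretch of the path in which the bonds change, and judged by how far the bond changes have come, the transition state is early. The bond to watch at that point is N6-N2, between the terminal nitrogen of the diazo unit and the imine nitrogen. In the calculation, at 29% of the stretch of the path in which the bonds change the electronic energy at B3LYP-D3(BJ)/def2-SVP in the gas phase is 6.7 kcal/mol above the minimum at the reactant end of the path, with N6-N2 at 2.30 Å (bond order 0.29). How high is the barrier? The path has a barrier of 6.7 kcal/mol in electronic energy above the minimum at the reactant end of the path at B3LYP-D3(BJ)/def2-SVP in the gas phase. Beside it stands a barrier of 8.9 kcal/mol in electronic energy above the minimum at the reactant end of the path at ωB97M-V/def2-TZVP//B3LYP-D3(BJ)/def2-SVP in the gas phase. How far along the stretch does the new bond between N6 and N2 pass the midpoint of its change? N6-N2 reaches half of its change at 63% of the stretch of the path in which the bonds change. The atoms to look at once more are N6 and N2, which share the new bond of the ring. For that pair, at 97% of the stretch of the path in which the bonds change the electronic energy at B3LYP-D3(BJ)/def2-SVP in the gas phase is 12.1 kcal/mol below the minimum at the reactant end of the path, with N6-N2 at 1.44 Å (bond order 1.13). The point at 97% of that stretch is not the path's end: its energy stands 8.4 kcal/mol above the minimum at the product end of the path. The step has a reaction energy of -20.5 kcal/mol in electronic energy between the minima at the two ends of the path at B3LYP-D3(BJ)/def2-SVP in the gas phase.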